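"How far does the barrier of this step differ from one level of theory to another?" Good question, and we begin with the molecule, before any energy comes in.

Look at the groups on the reacting atoms in `C[Si:9](C)(C)[N:2](c1cccc(F)c1)[CH:1]=[O:8]>>C[Si:9](C)(C)[O:8]/[CH:1]=[N:2]/c1cccc(F)c1`. On the left, N2 carries three substituents: Si9 with its three methyl groups, a phenyl ring with a fluorine in the meta position, and C1, which bears a hydrogen and a double bond to O8. Silicon stands on nitrogen, and the oxygen stands across C1 from that nitrogen. On the right, Si9 stands on O8, C1 still bears its hydrogen, and N2 keeps the ring and its link to C1. Now count what has to change. Si9-O8 forms and Si9-N2 breaks. N2-C1 rises to a double bond, and C1-O8 drops to a single bond. The ring on nitrogen and the methyl groups on silicon stay as drawn.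

The step drawn here, read from left to right, is a 1,3-shift of a silyl group from nitrogen to oxygen.

The saddle point and the minima on both sides were optimised at B3LYP-D3(BJ)/def2-SVP, the geometry's own level, and each other level is a single point on those geometries. That leaves three open questions for you. What does going to each other level do to the barrier? What height does the barrier have at each of them? And how far apart do the two sides of the step lie at each level?

What follows is electronic energy at B3LYP-D3(BJ)/def2-SVP in the gas phase wherever nothing else is named, with each barrier counted from the reactant at its lowest located minimum.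

Take the shifts one level at a time. Going from B3LYP-D3(BJ)/def2-SVP to M06-2X/6-31G(d)//B3LYP-D3(BJ)/def2-SVP, in electronic energy in the gas phase, moves the barrier, counted from the reactant at its lowest located minimum, by 0.9 kcal/mol, which counts as about the same. Then, going from B3LYP-D3(BJ)/def2-SVP to PBE0-D3(BJ)/def2-TZVP//B3LYP-D3(BJ)/def2-SVP, in electronic energy in the gas phase, lowers the barrier, counted from the reactant at its lowest located minimum, by 1.9 kcal/mol. With the third level, going from B3LYP-D3(BJ)/def2-SVP to ωB97M-V/def2-TZVP//B3LYP-D3(BJ)/def2-SVP, in electronic energy in the gas phase, lowers the barrier, counted from the reactant at its lowest located minimum, by 1.5 kcal/mol. For the fourth, going from B3LYP-D3(BJ)/def2-SVP to ωB97X-D/def2-TZVP//B3LYP-D3(BJ)/def2-SVP, in electronic energy in the gas phase, moves the barrier, counted from the reactant at its lowest located minimum, by 0.0 kcal/mol, which counts as about the same.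

What height does each level give, then? The barrier in electronic energy above the reactant at its lowest located minimum in the gas phase, always with the saddle point and the minima on both sides as optimised at B3LYP-D3(BJ)/def2-SVP, comes to 20.0 kcal/mol at B3LYP-D3(BJ)/def2-SVP, 19.1 kcal/mol at M06-2X/6-31G(d), 18.1 kcal/mol at PBE0-D3(BJ)/def2-TZVP, 18.4 kcal/mol at ωB97M-V/def2-TZVP and 20.0 kcal/mol at ωB97X-D/def2-TZVP.

Now the two sides of the step. For these, the calculation has a reaction energy in electronic energy between the separate, relaxed molecules of the two sides at B3LYP-D3(BJ)/def2-SVP in the gas phase that comes to 2.0 kcal/mol. The list of levels continues with a reaction energy in electronic energy between the separate, relaxed molecules of the two sides at M06-2X/6-31G(d)//B3LYP-D3(BJ)/def2-SVP in the gas phase that comes to 0.3 kcal/mol. Third in line stands a reaction energy in electronic energy between the separate, relaxed molecules of the two sides at PBE0-D3(BJ)/def2-TZVP//B3LYP-D3(BJ)/def2-SVP in the gas phase that comes to 0.9 kcal/mol. Then comes a reaction energy in electronic energy between the separate, relaxed molecules of the two sides at ωB97M-V/def2-TZVP//B3LYP-D3(BJ)/def2-SVP in the gas phase that comes to 0.3 kcal/mol. The list closes with a reaction energy in electronic energy between the separate, relaxed molecules of the two sides at ωB97X-D/def2-TZVP//B3LYP-D3(BJ)/def2-SVP in the gas phase that comes to 1.3 kcal/mol.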